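Which bonds change in the step `C/[N:1]=[C:5](\C)[O:6][C:7](=O)c1c(F)c(F)c(F)c(F)c1F>>C[N:1]([C:5](C)=[O:6])[C:7](=O)c1c(F)c(F)c(F)c(F)c1F`, and how high is its barrier? The step drawn here, read from left to right, is a Mumm rearrangement. N1-C7 has to be made and O6-C7 has to be broken, while C5-O6 rises to a double bond and C5-N1 drops to a single bond. The reactant is an isoimide. Its reacting chain runs from N1 through C5 and O6 to C7, four atoms in a row, with a double bond between N1 and C5 and single bonds from C5 to O6 and from O6 to C7. N1 bears a methyl group and no hydrogen. C5 bears a second methyl group, and its other two neighbours are N1 and O6. O6 bridges C5 and C7 and carries nothing else. C7 is a carbonyl carbon: beyond O6 it bears a doubly bonded oxygen and a benzene ring with a fluorine atom on each of the five free ring positions. The unit of C7, its carbonyl oxygen and this ring is a pentafluorobenzoyl group, bonded to O6 in the reactant and to N1 in the product. The fluorinated ring and both methyl groups stand unchanged on the two sides of the arrow, and neither side carries a formal charge. The product is an imide: N1 now bears three carbon substituents, namely its methyl group, the acetyl group built on C5 and the pentafluorobenzoyl group, and O6 is now the carbonyl oxygen of C5. Gas phase, electronic energies, barriers from the reactant at its lowest located minimum; the geometries come from B3LYP-D3(BJ)/def2-SVP. The barrier of this step: 18.3 kcal/mol at B3LYP-D3(BJ)/def2-SVP; 18.5 kcal/mol at ωB97M-V/def2-TZVP; the move, +0.2 kcal/mol. Eight of ten of the 39 steps of its class computed alike show a move between +0.8 kcal/mol and +2.7 kcal/mol, with a median of +1.9 kcal/mol: this step lies under the lower end of that span. What to allow for on a next step of this class computed alike: 1.1 kcal/mol around the barrier at B3LYP-D3(BJ)/def2-SVP with the class's median added, as in eight of ten or more of these steps. On this step itself 18.3 kcal/mol with the median added gives 20.2 kcal/mol, 1.7 kcal/mol from the 18.5 kcal/mol at ωB97M-V/def2-TZVP: outside that allowance.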